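`CO[C:2]#[CH:3].N#CCO[BH:7]OCC#N`

Three bonds are at stake: C3-B7 and C2-H7 have to be made, and B7-H7 has to be broken, in this step: `CO[C:2]#[CH:3].N#CCO[BH:7]OCC#N>>CO/[CH:2]=[CH:3]/[B:7](OCC#N)OCC#N`. The step drawn here, read from left to right, is a hydroboration of an alkyne by a free monomeric borane, boron and hydrogen adding to one side over four centres.

What are the two molecules on the left? The alkyne is methoxyacetylene, `CO[C:2]#[CH:3]`, with its triple bond between C2 and C3. C2 is the carbon that bears the methoxy group, and C3 is the terminal carbon, with one hydrogen. The borane is `N#CCO[BH:7]OCC#N`: B7 carries H7 and two cyanomethoxy groups, each joined to boron through its oxygen. And on the right? You find one molecule, `CO/[CH:2]=[CH:3]/[B:7](OCC#N)OCC#N`, an alkene with a boron substituent. Which end of the alkyne takes the boron? C3 does: the new C3-B7 bond joins the terminal carbon to boron. Where is H7 on the right? It stands on C2, the carbon with the methoxy group, through the new C2-H7 bond. B7-H7 is lost. What about C3-C2? You see it drawn triple on the left and double on the right. How are the groups arranged across that double bond? As drawn, the methoxy oxygen on C2 and B7 on C3 stand trans, which places H7 and B7 cis.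

Both reaction energies are taken between the separate, relaxed molecules of the two sides, the reactant side's energy being taken off the product side's; throughout this class two molecules become one; geometries, harmonic frequencies and energies are all computed at B3LYP-D3(BJ)/def2-SVP in the gas phase. This step has an electronic reaction energy of -68.3 kcal/mol; with zero-point energy it stands at -63.9 kcal/mol: a correction of +4.4 kcal/mol. The correction is a change in zero-point energy, the energy that every vibration keeps even at absolute zero: one molecule made from two has more vibrations than the two had together. Taking every class together, over 22,029 computed steps in which two molecules become one, none larger than 28 non-hydrogen atoms, around a median of +4.5 kcal/mol, four in five of the corrections lie from +3.4 kcal/mol to +5.6 kcal/mol; where no class is known, add 4.5 kcal/mol to the electronic reaction energy and keep a margin of 1.1 kcal/mol. That count is mostly of cycloadditions, though, and a whole class of any kind can lie outside its margin. Among 104 counted steps of this class the median correction is +4.4 kcal/mol; +3.8 kcal/mol to +4.6 kcal/mol holds four in five; this step lies inside that range. The class's rule gives a further step's reaction energy with zero-point energy as its electronic reaction energy plus 4.4 kcal/mol, give or take 0.6 kcal/mol (how far that range reaches from its median); what the margin covers is the correction's spread, not the error of a reaction energy. This step by the coarser rule: -63.8 kcal/mol, against -63.9 kcal/mol from the calculation, a gap of 0.1 kcal/mol, inside that rule's margin of 1.1 kcal/mol. With the class's median, -68.3 kcal/mol plus 4.4 kcal/mol, the estimate for this step, -63.9 kcal/mol, meets the computed value to the tenth; here the class's rule comes nearer.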